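The forecaster thought of one thing on seeing `CC(C)CC[S:7]C.C[CH2:3][Br:8]>>CC(C)CC[S@@+:7](C)[CH2:3]C.[Br-:8]`: sulfur should attack C3 from the back side.

The step drawn here, read from left to right, is a bimolecular alkylation of a sulfide by an alkyl halide to a sulfonium salt. Partner A is `C[S:7]CCC(C)C`, which bears S7, and partner B is `C[CH2:3][Br:8]`, which bears C3 and Br8.

I read the drawing before I go on. S7 carries a methyl group and a branched chain of five carbons. C3 is the methylene carbon of the ethyl group, and Br8 sits on it. S7-C3 forms. C3-Br8 breaks. Both partners are neutral as drawn. The products are a cation with three carbons on sulfur and a bromide anion.

Now I follow the forecaster's route. The forecaster reasoned that a soft, polarizable sulfur should suit a soft primary bromide. It judged that the branching three bonds from S7 should not hinder the attack. The methyl group on C3 was expected to add a little to the barrier. It guessed one figure for that barrier. The forecaster assumed that a step making charge out of neutral partners should have the bromine already displaced at the saddle point. It guessed one length for S7-C3 and the same length for C3-Br8. The forecaster concluded that both bonds should be stretched by a comparable fraction, and that the transition state should be central.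

I put that aside and go to the calculation. I commit to the shape of the path. The path has a single stage. The saddle point has a single imaginary frequency of 375i cm-1.

I take S7-C3. The optimised structures have an S7-C3 distance of 1.83 Å at the product end of the path and an S7-C3 distance of 2.53 Å at the transition state. The forecast of 2.45 Å for S7-C3 was 0.08 Å too short, which counts as a hit.

Now C3-Br8, the other bond on my list. The computed path has a C3-Br8 distance of 2.00 Å at the reactant end of the path and a C3-Br8 distance of 2.55 Å at the transition state. The forecast of 2.45 Å for C3-Br8 was 0.10 Å too short, which counts as a hit.

Lengths are one ruler. I want a second one. By bond order is meant the Wiberg bond order in the IAO basis, by charge the IAO charge, at B3LYP-D3(BJ)/ma-def2-SVP (with p functions on hydrogen). I write down a bond order of 0.37 for S7-C3 at the transition state and a bond order of 0.44 for C3-Br8. S7-C3 has made 39% of its change in bond order, and C3-Br8 has made 55% of its change in bond order. On average the two forming and breaking bonds stand at 47% of their change in bond order. Now the look of the saddle point. The blind forecast that the transition state would be central holds: the transition state is central.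

Where does the charge go? Partner A has given up 0.30 e of charge at the transition state, and partner B has taken up 0.30 e of charge at the transition state. On S7 I note a charge of 0.02 e on S7 at the reactant end of the path and a charge of 0.25 e on S7 at the transition state. On Br8 I note a charge of -0.16 e on Br8 at the reactant end of the path and a charge of -0.65 e on Br8 at the transition state.

Time for energy, and I fix the terms before I quote any. The level is ωB97M-V/def2-TZVP//B3LYP-D3(BJ)/ma-def2-SVP (with p functions on hydrogen) in a conductor-like polarizable continuum model of acetonitrile and the energies are given in electronic energy, unless something else is named; a barrier is counted from the complex of the two partners; the geometries were optimised in that medium too. Across the whole step I get a reaction energy in electronic energy between the minima at the two ends of the path at ωB97M-V/def2-TZVP//B3LYP-D3(BJ)/ma-def2-SVP (with p functions on hydrogen) in a conductor-like polarizable continuum model of acetonitrile that comes to -12.7 kcal/mol.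

What does it cost to reach the saddle point? I split the cost into parts. The partners pay for their new shapes. The electronic distortion energy of partner B at B3LYP-D3(BJ)/ma-def2-SVP (with p functions on hydrogen) in a conductor-like polarizable continuum model of acetonitrile, 21.3 kcal/mol, is larger than that of partner A, 0.6 kcal/mol. Set against that, I note an electronic interaction energy of -10.0 kcal/mol between the two distorted partners at the transition state at B3LYP-D3(BJ)/ma-def2-SVP (with p functions on hydrogen) in a conductor-like polarizable continuum model of acetonitrile.

Now the height of the saddle point itself. With the saddle point and the minima on both sides kept as optimised at B3LYP-D3(BJ)/ma-def2-SVP (with p functions on hydrogen), the barrier in electronic energy above the complex of the two partners in a conductor-like polarizable continuum model of acetonitrile comes to 14.6 kcal/mol at B3LYP-D3(BJ)/ma-def2-SVP (with p functions on hydrogen), 14.4 kcal/mol at B3LYP-D3(BJ)/def2-TZVP, 19.8 kcal/mol at M06-2X/def2-TZVP, 17.3 kcal/mol at PBE0-D3(BJ)/def2-TZVP and 20.3 kcal/mol at ωB97M-V/def2-TZVP. The blind forecast of 20.0 kcal/mol for the barrier in electronic energy above the complex of the two partners at ωB97M-V/def2-TZVP//B3LYP-D3(BJ)/ma-def2-SVP (with p functions on hydrogen) in a conductor-like polarizable continuum model of acetonitrile was 0.3 kcal/mol too low, which counts as a hit.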